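`CC/[CH:2]=[CH:9]/C(=[OH+])/[CH:5]=[CH:4]/C(F)(F)F`

What has to be made and broken at C2-C4, C2-C9 and C5-C4 in `CC/[CH:2]=[CH:9]/C(=[OH+])/[CH:5]=[CH:4]/C(F)(F)F>>CC[C@@H:2]1[CH+:9]C(O)=[CH:5][C@H:4]1C(F)(F)F`?

As drawn, from left to right, this step is a Nazarov cyclisation.

What is the reactant? It is an open-chain cation carrying a single positive charge. Its backbone between the reacting ends is a run of five carbons: C2, C9, an unlabelled central carbon, C5 and C4. The central carbon is drawn with a double bond to an oxygen that bears one hydrogen and the formal positive charge. On either side of that carbon stands an alkene arm, one made of C9 and C2, the other of C5 and C4. Both alkenes are drawn trans.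

What sits at the reacting atoms? C2 carries an ethyl group and one hydrogen. C4 carries a trifluoromethyl group and one hydrogen. C9 and C5 each carry one hydrogen and are each bonded to the central carbon.

Which bonds change? C2-C4 forms, and this new bond joins the two ends of the five-carbon run. C2-C9 drops to a single bond. C5-C4 drops to a single bond. Neither of these two links is cut, and no atom leaves the molecule.

What is new in the product? A five-membered carbon ring now closes through C2-C4. The formal positive charge is drawn on C9, the oxygen is a neutral hydroxy group, and a double bond joins its carbon to C5. C2 and C4 are now neighbouring ring stereocentres, each drawn with a defined configuration, bearing the ethyl and the trifluoromethyl group.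

Barriers from the reactant at its lowest located minimum, in electronic energy, in the gas phase, on geometries optimised at B3LYP-D3(BJ)/def2-SVP. Between M06-2X/def2-TZVP and ωB97M-V/def2-TZVP this step's barrier moves by -1.1 kcal/mol: from 22.1 kcal/mol to 21.0 kcal/mol. Over 130 steps of the class, computed alike, that change has a median of -0.7 kcal/mol; its middle eight tenths run from -1.4 kcal/mol to -0.2 kcal/mol: this step lies inside that span. For a next step of this class computed alike: add the class's median to the barrier at M06-2X/def2-TZVP and allow for 0.7 kcal/mol: in eight of ten or more of these steps the sum lay that near the barrier at ωB97M-V/def2-TZVP. On this step itself 22.1 kcal/mol with the median added gives 21.4 kcal/mol, 0.4 kcal/mol from the 21.0 kcal/mol at ωB97M-V/def2-TZVP: within that allowance; without the median added the miss is 1.1 kcal/mol; this step is itself among the 130 steps counted.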